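Start from the drawing and trust nothing beyond it. One reactant is `C=C/[CH:1]=[N+:9](/C)[CH2-:6]`. There C1 carries a vinyl group and one hydrogen and is double-bonded to N9, which bears a methyl group and a formal positive charge. C6 is a methylene end on N9 with a formal negative charge. The other reactant is `C/[CH:7]=[CH:2]/CC#N`. Its double bond joins C7, which carries a methyl group, to C2, which carries a cyanomethyl group. The step as drawn is `C=C/[CH:1]=[N+:9](/C)[CH2-:6].C/[CH:7]=[CH:2]/CC#N>>C=C[C@@H:1]1[N:9](C)[CH2:6][C@H:7](C)[C@H:2]1CC#N`.

The step drawn here, read from left to right, is a 1,3-dipolar cycloaddition of an azomethine ylide to an alkene.

What does the drawing itself commit to? Two bonds form, C1-C2 and C6-C7. C1-N9 drops to a single bond, and C2-C7 drops to a single bond. The ring of the drawn product holds five atoms, in the sequence C1, N9, C6, C7, C2. In that ring the vinyl group sits on C1, next to the cyanomethyl group on C2, and the methyl group on C7 sits next to the methylene carbon C6. N9 keeps its methyl group and carries no formal charge in the drawn product, and C6 carries none either. The calculation follows the exo path, with the methyl group on C7 as the reference group.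

A drawing holds no distances and no energies, and those are the claims that need checking here. Here the level is B3LYP-D3(BJ)/def2-SVP in the gas phase, energies are told in electronic energy and a barrier is measured from the complex of the two partners, save where something else is named. Bond orders are Wiberg bond orders in the IAO basis and charges are IAO charges.

How far is C1 from C2, and C6 from C7, on the climb? Once 25% of the stretch of the path in which the bonds change lies behind, the electronic energy at B3LYP-D3(BJ)/def2-SVP in the gas phase has come to 8.1 kcal/mol above the complex of the two partners; C1-C2 measures 2.68 Å (bond order 0.13), C6-C7 measures 2.43 Å (0.20).

Where does the transition state lie? The transition state lies at 38% of the stretch of the path in which the bonds change.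

How high is it, and does one level settle that? The calculation finds a barrier that comes to 9.3 kcal/mol above the complex of the two partners, in electronic energy at B3LYP-D3(BJ)/def2-SVP in the gas phase. Beside it stands a barrier that comes to 10.3 kcal/mol above the complex of the two partners, in electronic energy at ωB97M-V/def2-TZVP//B3LYP-D3(BJ)/def2-SVP in the gas phase.

Is this transition state early or late? Early or late is judged here by the bond orders: on average the two forming bonds have come 29% of their way at the transition state (early under 40%, late over 60%), which makes it early; the place on the way, in per cent of the stretch, is a second measure.

And what do C1-C2 and C6-C7 measure beyond the saddle point? Once 76% of the stretch of the path in which the bonds change lies behind, the electronic energy at B3LYP-D3(BJ)/def2-SVP in the gas phase has come to 13.4 kcal/mol below the complex of the two partners; C1-C2 measures 2.08 Å (bond order 0.68), C6-C7 measures 1.71 Å (0.88).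

The point at 76% of that stretch is not the path's end: its energy stands 37.2 kcal/mol above the minimum at the product end of the path. The step as drawn closes with a reaction energy of -50.6 kcal/mol between the minima at the two ends of the path, in electronic energy at B3LYP-D3(BJ)/def2-SVP in the gas phase. This step's reaction energy is better taken from ωB97M-V/def2-TZVP, which on the same geometries gives -60.8 kcal/mol.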